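In the reaction `FC(F)(F)[C:3]([CH:8]=[C:1]=[O:4])=[O:10].Fc1ccc([C:9]#[CH:6])cc1>>Fc1ccc(-[c:9]2[c:1](=[O:4])[cH:8][c:3](C(F)(F)F)[o:10][cH:6]2)cc1`, a trifluoromethyl group sits on the carbonyl carbon C3, and C3 is joined through C8, which carries one hydrogen, to C1, the ketene carbon that bears O4. The carbonyl oxygen O10 stands at one end of a chain of four atoms, O10, C3, C8 and C1, linked as drawn by a double, a single and a double bond. The partner is a terminal alkyne: C6 carries a hydrogen, and C9 carries a para-fluorophenyl group. The product as drawn has a six-membered ring made of O10, C6, C9, C1, C8 and C3. O10 is the one oxygen in that ring, and O4 stands outside it as the carbonyl oxygen on C1. The drawn product fixes the direction of addition: O10 is bonded to the hydrogen-bearing C6, and C1 to the aryl-bearing C9. Around the ring, the fluorophenyl group stands on C9, next to the carbonyl carbon C1, and the trifluoromethyl group stands on C3, next to O10. Two bonds form, O10-C6 and C1-C9. Along the old chain, C3-C8 rises to a double bond, O10-C3 drops to a single bond and C8-C1 drops to a single bond. C6-C9 is a triple bond in the alkyne and a double bond in the ring. Both partners keep all their atoms in the product, and the hydrogens on C8 and C6 stay where they are drawn. The height of the saddle point on the way from the complex of the two partners to this ring is what the structures leave open.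

Energies are electronic, at B3LYP-D3(BJ)/def2-SVP; the barrier is counted from the complex of the two partners; each number in a solvent rests on single points at the gas-phase geometries and is set against the gas phase; 0.5 kcal/mol or less counts as about the same. For this step the calculation finds a barrier of 23.4 kcal/mol in the gas phase. In acetonitrile the conductor-like model raises the barrier by 1.4 kcal/mol and SMD raises it by 1.4 kcal/mol. In toluene the conductor-like model raises the barrier by 0.7 kcal/mol and SMD raises it by 0.7 kcal/mol. In the conductor-like model the barrier comes out 0.7 kcal/mol higher in acetonitrile than in toluene. By charge is meant the IAO charge. The labelled atoms are, as drawn, the ketene atoms C1, C8 and O4, the carbonyl atoms C3 and O10, and the alkyne carbons C6 and C9; at them O10-C6 and C1-C9 form, C3-C8 rises to a double bond, O10-C3 and C8-C1 each drop to a single bond, C6-C9 is triple in the alkyne and double in the product, and O4-C1, drawn double on both sides, changes in computed bond order. Signs aside, the labelled atoms bear 0.21 e less charge at the transition state than at the reactant end of the path. Of every 100 steps computed alike whose labelled atoms bear over 0.10 e less charge, signs aside, at the transition state, acetonitrile in the conductor-like model lowers the barrier in 31, leaves it about the same in 35 and raises it in 34: this step is one of the 34 with the higher barrier; in SMD acetonitrile raises this step's barrier.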